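`Cl[C:5]#[N+:8][O-:7].CC[C:9]#[C:3]C>>CC[c:9]1[c:5](Cl)[n:8][o:7][c:3]1C`

`CC(C)[C:5]#[N+:8][O-:7].CC[C:9]#[C:3]C>>CC[c:9]1[c:5](C(C)C)[n:8][o:7][c:3]1C`

Read from left to right, both reactions drawn here are of one class: each is a 1,3-dipolar cycloaddition of a nitrile oxide to an alkyne.

One swap separates the two drawings: the chloro member has a chlorine atom on C5 of the nitrile oxide, and the isopropyl member has an isopropyl group on that same carbon. Note to self: this group sits directly on a reacting atom, as C5 gains a new bond in the reaction. The rest of the nitrile oxide is a short chain: C5 is triple-bonded to N8, which carries the positive charge, and N8 is bonded to O7, which carries the negative charge. The partner in both reactions is the same internal alkyne. Its triple bond joins C3, which carries a methyl group, to C9, which carries an ethyl group. Two bonds form: C5-C9 joins the carbon end of the nitrile oxide to the ethyl-bearing alkyne carbon, and O7-C3 joins the oxygen end to the methyl-bearing one. No bond breaks as drawn. C5-N8 and C9-C3 are triple bonds in the reactants and ring bonds in the product. Each product is an isoxazole, a five-membered ring running O7, N8, C5, C9, C3. Every substituent stays on its atom, and no formal charge is left.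

Two barriers that lie 1.0 kcal/mol or less apart count as too close to call; all barriers here come from one level, B3LYP-D3(BJ)/def2-SVP, in the gas phase; one set of geometries, from B3LYP-D3(BJ)/def2-SVP, serves both kinds of energy, and the harmonic frequencies come from there too; both members' barriers are counted from the separated molecules; for the free energies every molecule counts as an ideal gas at 1 atm and 298.15 K; two freely moving molecules have become one body at the saddle point, which trades translation and rotation for vibration, and the free energy counts this trade where the electronic energy does not.

The barriers in electronic energy are 6.7 kcal/mol for the chloro member and 12.1 kcal/mol for the isopropyl member: the chloro member has the lower barrier, by 5.4 kcal/mol.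

The chloro member comes to a barrier of 21.7 kcal/mol in free energy, the isopropyl member to one of 27.7 kcal/mol: the chloro member has the lower barrier, by 6.0 kcal/mol.

The barriers move by +15.0 kcal/mol for the chloro member and by +15.6 kcal/mol for the isopropyl member between electronic energy and free energy; the gap between the two, counted as the isopropyl member's barrier less the chloro member's, changes from +5.4 kcal/mol to +6.0 kcal/mol, by 0.6 kcal/mol.

Over 182 counted pairs, made of 139 reactions of this class, by size, the median move is 12.2 kcal/mol for a barrier and 0.6 kcal/mol for a gap, and eight gaps of ten move by 1.2 kcal/mol or less; among the 99 pairs with a called gap in electronic energy the order is the same in free energy for 81, the other way round for 1 and too close to call for 17; this pair is one of those counted.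

When a further pair of the class is taken up, take the gap in electronic energy as the estimate of the gap in free energy, usually to within 1.2 kcal/mol; a barrier by itself moves by 12.2 kcal/mol in the median, at least twice as far as a gap (0.6 kcal/mol); what is counted is what the change of the kind of energy does to a pair's gap, not the error of the harmonic treatment.

Worked on this pair: a move of 0.6 kcal/mol, within the allowance of 1.2 kcal/mol; the chloro member has the lower barrier in electronic energy and in free energy alike: the order holds.

How often such an estimate holds was counted on some computed cases of the class; for further cases it may hold less often.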